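Look at the reaction as drawn, `CC(=O)/[CH:4]=[N+:5](\C)[CH2-:9].FC(F)(F)[CH:6]=[CH2:1]>>CC(=O)[C@H:4]1[N:5](C)[CH2:9][CH2:1][C@@H:6]1C(F)(F)F`, and tell me which bonds have to be made and broken. Two bonds form: C4-C6 and C9-C1. And what has to break? No atom leaves either partner; C4-N5 drops to a single bond, and in the alkene C6-C1 drops to a single bond too.

Now walk along the first partner, `[CH2-:9]/[N+:5](C)=[CH:4]/C(C)=O`. You start at C9, a methylene end with a formal negative charge. C9 is attached to N5, which carries a methyl group and a formal positive charge. N5 is joined by a double bond to C4, and C4 carries one hydrogen and an acetyl group. That gives you three atoms in a row, C9, N5 and C4, and the two outer atoms are the ones that take up the new bonds.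

What do they bond to? Look at the second partner, `[CH2:1]=[CH:6]C(F)(F)F`, an alkene with two different ends: C6 carries the trifluoromethyl group, and C1 is a methylene end. Which end goes to which? The labels tell you: C4 joins C6, and C9 joins C1.

Now walk round the product, `CC(=O)[C@@H:4]1[C@@H:6](C(F)(F)F)[CH2:1][CH2:9][N:5]1C`. You pass C4, N5, C9, C1 and C6, and you arrive back at C4. The product as drawn has a five-membered ring with one nitrogen in it. The acetyl group on C4 and the trifluoromethyl group on C6 stand on neighbouring ring atoms, and both of these carbons are drawn as stereocentres. What has become of the formal charges? The product bears none, and N5 is a neutral nitrogen with three carbon neighbours. The transition state of this step is exo, with the acetyl carbonyl group s-cis to the reacting C4-N5 double bond.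

How high is the barrier of this one step?

Energies are electronic, at B3LYP-D3(BJ)/def2-SVP; the barrier is counted from the complex of the two partners; each number in a solvent rests on single points at the gas-phase geometries and is set against the gas phase; 0.5 kcal/mol or less counts as about the same.

The calculation gives the step a barrier of 2.4 kcal/mol in the gas phase.

In acetonitrile the conductor-like model raises the barrier by 1.0 kcal/mol and SMD raises it by 0.7 kcal/mol.

In toluene the conductor-like model raises the barrier by 0.5 kcal/mol and SMD raises it by 0.4 kcal/mol: both count as about the same as in the gas phase.

Between the two solvents in the conductor-like model the barrier differs by 0.5 kcal/mol, which counts as about the same.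

By charge is meant the IAO charge.

The labelled atoms are C4, N5 and C9 of the first partner and C6 and C1 of the alkene: C4-C6 forms, C9-C1 forms, C6-C1 and C4-N5 each drop to a single bond, and C9-N5 is drawn single on both sides.

At the transition state the labelled atoms bear about as much charge, signs aside, as at the reactant end of the path.

Take 100 steps computed alike whose labelled atoms bear about as much charge, signs aside, at the transition state: acetonitrile in the conductor-like model lowers the barrier in 48 of them, leaves it about the same in 35 and raises it in 17; this step is among the 17 with the higher barrier; in SMD acetonitrile raises this step's barrier.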